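`CC(C)[N+:6](=[CH2:5])[CH-:8][C:7](C)=[C:3](C)[CH3:4]>>CC(C)[N:6]([CH3:5])/[CH:8]=[C:7](/C)[C:3](C)=[CH2:4]`

`COC(=O)C[N+:6](=[CH2:5])[CH-:8][C:7](C)=[C:3](C)[CH3:4]>>COC(=O)C[N:6]([CH3:5])/[CH:8]=[C:7](/C)[C:3](C)=[CH2:4]`

One class holds both reactions shown: taken from left to right as drawn, either one is a [1,6] shift of hydrogen from a methyl group, cis to the dipole on the far carbon of the vinyl group, to the methylene end of a vinyl azomethine ylide, giving an N-methyl-1-aminodiene.

The single change between the two structures is the group on N6: an isopropyl group in the isopropyl member, a (methoxycarbonyl)methyl group in the (methoxycarbonyl)methyl member. On the left-hand side of each reaction stands the ylide. There N6 carries a formal positive charge and a double bond to the methylene carbon C5, and C8 carries a formal negative charge. C8 is bonded to C7, which is double-bonded to C3, and C3 bears the methyl carbon C4, which holds H4. On the right-hand side stands the neutral aminodiene. The H4-C5 bond forms, and C5 is then a methyl carbon on N6. The H4-C4 bond breaks, and C4 is then a methylene end. N6-C5 drops to a single bond, and C3-C7 drops to a single bond. C4-C3 rises to a double bond, and C7-C8 rises to a double bond. On both sides the changed group is bonded to N6, an atom of the N6-C5 bond and the neighbour of C5, the carbon that holds H4 on the right-hand side. In the (methoxycarbonyl)methyl member a methylene carbon stands between N6 and the ester group, and the ester group is further off.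

Only the level changes; the reaction energies stay electronic and in the gas phase; a difference of 1.0 kcal/mol or less is too close to call; above that, the lower reaction energy is the more negative or less positive one; right-hand side less left-hand side, taken between the reactant and the product, each at its lowest located minimum: that is either member's reaction energy; structures are not part of the comparison: reactants and products are those optimised at B3LYP-D3(BJ)/def2-SVP for both levels.

At B3LYP-D3(BJ)/def2-SVP the reaction energy of the isopropyl member is -21.6 kcal/mol and that of the (methoxycarbonyl)methyl member -25.2 kcal/mol: a difference of 3.6 kcal/mol, and the (methoxycarbonyl)methyl member lies lower.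

For the reaction energy at ωB97M-V/def2-TZVP the calculation returns -25.4 kcal/mol for the isopropyl member and -29.3 kcal/mol for the (methoxycarbonyl)methyl member: a difference of 3.9 kcal/mol, and the (methoxycarbonyl)methyl member lies lower.

Run the (methoxycarbonyl)methyl member's reaction forwards and the isopropyl member's backwards, on paper: the energy of that exchange is the (methoxycarbonyl)methyl member's reaction energy less the isopropyl member's.

Between B3LYP-D3(BJ)/def2-SVP and ωB97M-V/def2-TZVP the shifts in reaction energy are -3.8 kcal/mol for the isopropyl member, -4.1 kcal/mol for the (methoxycarbonyl)methyl member; the difference was -3.6 kcal/mol and becomes -3.9 kcal/mol: a change of 0.3 kcal/mol.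

For this class the count runs over 58 pairs, which draw on 63 reactions: signs aside, the median is 4.7 kcal/mol for a reaction energy's shift and 0.6 kcal/mol for a difference's change, and 1.1 kcal/mol bounds the change in eight pairs out of ten; of 51 pairs with a lower member at B3LYP-D3(BJ)/def2-SVP, that member is still the lower at ωB97M-V/def2-TZVP in 48, the other one in none, and the call is too close in 3; the pairs counted for the class include this pair.

For a pair of the class that was not counted, the difference at B3LYP-D3(BJ)/def2-SVP is kept as the estimate at ωB97M-V/def2-TZVP, with 1.1 kcal/mol either way covering eight cases out of ten; in 48 of the 51 ranked pairs the lower member stays the same; for a single reaction energy the median shift is 4.7 kcal/mol: at least twice a difference's 0.6 kcal/mol; what is measured is the change of level, not the error of either level.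

Held against that rule, this pair's difference changes by 0.3 kcal/mol, within the rule's 1.1 kcal/mol; the (methoxycarbonyl)methyl member stays the lower member, at B3LYP-D3(BJ)/def2-SVP and at ωB97M-V/def2-TZVP.

How often such an estimate holds was counted on some computed cases of the class; for further cases it may hold less often.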